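The groups at the reacting atoms can be read straight off the drawing `C[C:1](=[C:8]=O)[C:2](=O)[CH2:3]C>>C[C:1]1([CH2:3]C)[C:8](=O)[C:2]1=O`. Sorted by what happens to the bonds, this step stands with steps that start from one molecule, from a public data set, recomputed at one level, in which likewise two carbon-carbon bonds form, a carbon-carbon bond breaks and a carbon-carbon double bond becomes a single bond. The class takes in which changing bonds share an atom and leaves out all else in a structure; in size the members go up to 10 non-hydrogen atoms.

The starting molecule is a ketene with an acyl group on it, and it holds no ring. C1 bears a methyl group, stands in a double bond to C8 and is joined to the ketone carbon C2. C8 is the end of the ketene: its oxygen is doubly bonded to it, and C1 is its only other neighbour. C2 holds its own carbonyl oxygen and the methylene carbon C3 of an ethyl group. C3 carries two hydrogens and the methyl group of that ethyl chain. All four reacting atoms are carbon.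

In this one step the C3-C2 bond breaks and the C3-C1 bond forms, which places the ethyl group on C1. The new C2-C8 bond forms between the two carbonyl carbons, and C1-C8 drops to a single bond. At the saddle point the reacting atoms form a ring of four atoms. New in the product is a three-membered ring of C1, C2 and C8, a cyclopropanedione. C1 now bears the methyl and ethyl groups beside its two ring bonds, and C2 and C8 are both ring carbonyl carbons.

In this class one molecule passes through the saddle point; level, geometries and harmonic frequencies: B3LYP-D3(BJ)/def2-SVP, gas phase; both barriers count from the minimum at the reactant end of the path. The zero-point energy is the vibrational energy left at absolute zero; the saddle point's share less the starting point's is added to the electronic barrier. -3.0 kcal/mol: that is the correction of this step, whose barrier is 95.9 kcal/mol in electronic energy and 92.9 kcal/mol with zero-point energy. Four in five of 257 counted steps of the class show a correction from -3.1 kcal/mol to -1.3 kcal/mol, median -2.0 kcal/mol; this step's correction lies inside that range. For a further step of the class: its electronic barrier less 2.0 kcal/mol, margin 1.1 kcal/mol: enough in at least four of five counted steps. 95.9 kcal/mol less 2.0 kcal/mol leaves 93.9 kcal/mol; computed: 92.9 kcal/mol; the gap, 1.0 kcal/mol, lies inside the margin.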